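How high is the climb for `COC(=O)[C:3]1=[C:8](c2ccccc2)[CH2:5][O:6][C:2](=O)[CH2:4]1>>COC(=O)[C:3]([C:8](c1ccccc1)=[CH2:5])=[CH2:4].O=[C:2]=[O:6]`, and what does its transition state look like?

The forecaster pictured the ring falling apart in one cyclic shift of electrons, with no ionic intermediate along the way. The step drawn here, read from left to right, is a retro-hetero-Diels-Alder loss of carbon dioxide from a 3,6-dihydro-2-pyranone to a diene.

Let us first read the structure, atom by atom. The ring has six members: C3, C8, C5, O6, C2 and C4. C3 carries the ester group, C8 carries the phenyl group, and C2 is the carbonyl carbon. Two ring bonds break, C4-C2 and C5-O6. C2 leaves with O6 and its carbonyl oxygen as carbon dioxide, and O6-C2 rises to a double bond. The remaining four carbons make up the diene, in which C4-C3 and C8-C5 rise to double bonds while C3-C8 drops to a single bond.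

Now take the forecaster's reasoning on the barrier. It expected the ester group and the phenyl group to conjugate with the forming diene. The forecaster reasoned that this conjugation would be partly felt at the transition state. The forecaster argued that the release of carbon dioxide would also lower the cost of the fragmentation. Against these gains, it judged that two single bonds would have to be largely broken at the saddle point, and that this cost would weigh heaviest in its figure for the barrier.

The same reasoning went on to the two lengths. The forecaster reasoned that C5-O6 would be the weaker bond, and that the oxygen lone pairs and the incipient conjugation with the phenyl group would assist its cleavage. It expected C4-C2 to trail that cleavage. The forecaster pictured both bonds stretched with the ring still recognizable, and it concluded that the transition state would be central.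

With those expectations in mind, we can turn to the computed structures, one question at a time. The path starts from a C4-C2 distance of 1.52 Å at the reactant end of the path and a C5-O6 distance of 1.42 Å. Take the carbon-carbon bond now: the optimised structure has a C4-C2 distance of 1.79 Å at the transition state. The forecast of 2.25 Å for C4-C2 is 0.46 Å longer than the calculated value. The carbon-oxygen bond comes next, with a C5-O6 distance of 2.17 Å. The forecast of 2.05 Å for C5-O6 is 0.12 Å shorter than the calculated value and counts as a hit.

Lengths alone leave open how far each bond has travelled, so we need a second measure. For that, the charges are IAO charges and the bond orders are of Wiberg's kind, in the IAO basis, at B3LYP-D3(BJ)/def2-SVP. The two breaking bonds appear as C4-C2 with a bond order of 0.59 at the transition state and C5-O6 with a bond order of 0.29. C4-C2 has made 39% of its change in bond order, and C5-O6 has made 70% of its change in bond order. On average the two breaking bonds stand at 54% of their change in bond order. The blind forecast that the transition state would be central holds: this is a central transition state.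

What about the course of the path? The path runs in one stage, with a synchronicity of 0.72 at the transition state. Along the path C5-O6 changes before C4-C2.

Look next at the bonds that stay. Along the new diene the calculation shows C4-C3 with a bond order of 1.30 at the transition state, C8-C5 with a bond order of 1.46 and C3-C8 with a bond order of 1.33. At the carbon dioxide end stands O6-C2 with a bond order of 1.52. The departing oxygen goes from a charge of -0.33 e on O6 at the reactant end of the path to a charge of -0.42 e on O6 at the transition state, and its former partner goes from a charge of -0.05 e on C5 at the reactant end of the path to a charge of -0.10 e on C5 at the transition state.

That leaves the energies, which answer the first half of your question. Unless something else is named, an energy here is an enthalpy at ωB97M-V/def2-TZVP on geometries from B3LYP-D3(BJ)/def2-SVP in the gas phase, and a barrier is counted from the minimum at the reactant end of the path. The step as a whole carries a reaction energy of -3.7 kcal/mol in enthalpy between the minima at the two ends of the path at ωB97M-V/def2-TZVP//B3LYP-D3(BJ)/def2-SVP in the gas phase. The climb itself is a barrier in enthalpy above the minimum at the reactant end of the path at ωB97M-V/def2-TZVP//B3LYP-D3(BJ)/def2-SVP in the gas phase that comes to 46.9 kcal/mol. The blind forecast of 38.0 kcal/mol for the barrier in enthalpy above the minimum at the reactant end of the path at ωB97M-V/def2-TZVP//B3LYP-D3(BJ)/def2-SVP in the gas phase lies 8.9 kcal/mol under the calculated value.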